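Notes to self on the ring opening `C[C:4]1(C)[C:5](=O)[CH:6]=[C:2]1N>>C[C:4](C)=[C:2](N)[CH:6]=[C:5]=O`.

What the drawing shows. The reactant `C[C:4]1(C)[C:5](=O)[CH:6]=[C:2]1N` is a ring of four carbons: C4, C5, C6 and C2. C4 carries two methyl groups. C5 is the carbonyl carbon. C6 bears one hydrogen and is drawn with a double bond to C2. C2 carries the amino group. In the product `C[C:4](C)=[C:2](N)[CH:6]=[C:5]=O` the ring is gone and the chain runs C4, C2, C6, C5. Only one bond is cut: C4-C5 breaks. C4-C2 rises to a double bond, C2-C6 drops to a single bond, and C5-C6 rises to a double bond, so C5 ends up doubly bonded both to C6 and to its oxygen. The four reacting atoms are the four ring atoms themselves.

What one would expect from the structures alone. The forecaster reasoned that the two methyl groups on C4 would stabilize whatever character builds up there as the bond loosens. It reasoned that the lone pair of the amino group on C2 could spread into the new double bond and on through C6, which should ease the electron shift, but that route is mistaken: donation into the new C4-C2 double bond ends at C4. The forecaster thought that rehybridizing C4 and C5 and turning the methyl groups would still cost energy, so the barrier should stay clear of vanishing. The forecaster argued that the ring's tension would be released continuously and that the product should be the more stable side, and from this it reasoned where the saddle point would sit. The forecaster pictured cleavage, twisting at C4 and electron shift as one motion over one saddle.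

Now along the path. Conventions for everything below: energies are given in electronic energy at B3LYP-D3(BJ)/def2-SVP in the gas phase, unless something else is named, and a barrier is counted from the minimum at the reactant end of the path. Also, the charges are IAO charges and the bond orders are of Wiberg's kind, in the IAO basis.

The thing to watch is the bond being cut, between the dimethyl carbon and the carbonyl carbon. On the way up, at 26% of the stretch of the path in which the bonds change the electronic energy at B3LYP-D3(BJ)/def2-SVP in the gas phase is 18.3 kcal/mol above the minimum at the reactant end of the path, with C4-C5 at 1.82 Å (bond order 0.71).

Where does the top come? The calculation puts it so: the transition state lies at 57% of the stretch of the path in which the bonds change. On the position: the blind forecast that the transition state would be central does not hold: judged by how far the bond changes have come, the transition state is late.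

How high is the top? The calculation gives a barrier in electronic energy above the minimum at the reactant end of the path at B3LYP-D3(BJ)/def2-SVP in the gas phase that comes to 26.8 kcal/mol. A single point on the same geometry gives a barrier in electronic energy above the minimum at the reactant end of the path at ωB97M-V/def2-TZVP//B3LYP-D3(BJ)/def2-SVP in the gas phase that comes to 30.2 kcal/mol. On the height: the blind forecast of 26.0 kcal/mol for the barrier in electronic energy above the minimum at the reactant end of the path at B3LYP-D3(BJ)/def2-SVP in the gas phase lies 0.8 kcal/mol under the calculated value and counts as a hit.

Next, look at the same two carbons at the far end of the stretch, past the saddle: at 99% of the stretch of the path in which the bonds change the electronic energy at B3LYP-D3(BJ)/def2-SVP in the gas phase is 19.3 kcal/mol above the minimum at the reactant end of the path, with C4-C5 at 2.62 Å (bond order 0.09). At this level, and as far as this stretch goes, the guess that the product would be the more stable side does not hold.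

On the shape of the path: the blind forecast that the path would run in one stage holds: the path runs in one stage.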